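What sits on the reacting atoms in `CN(C)C(=O)[CH:5]=[N+:1]=[N-:3].CC[C:2]#[CH:9]>>CC[C:2]1=[CH:9][C@H:5](C(=O)N(C)C)[N:1]=[N:3]1`? C5 carries one hydrogen and the dimethylamide group, C9 carries one hydrogen, and C2 carries an ethyl group. N1 and N3 bear no substituent.

The step drawn here, read from left to right, is a 1,3-dipolar cycloaddition of a diazo compound to an alkyne.

The drawing demands that C5-C9 and N3-C2 form, so a ring of five atoms closes through C5, C9, C2, N3 and N1. C5-N1 drops to a single bond.

What can the structures alone suggest about the height of the climb? The forecaster reasoned that the amide carbonyl on C5 would withdraw electron density and make the dipole a poorer nucleophile. The forecaster thought the ethyl group on C2 would leave the alkyne unactivated. The barrier was expected to sit somewhat above that of the parent dipole. And what about the balance of the whole step? The forecaster pictured one pi bond of the alkyne and the cumulated diazo pi system traded for two new bonds. That trade should release energy, and the lost conjugation between the amide and the former diazo carbon should take back a part of it.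

What has to be fixed before any height means something? What follows is electronic energy at ωB97M-V/def2-TZVP on geometries from B3LYP-D3(BJ)/def2-SVP in the gas phase, with each barrier counted from the separated molecules, wherever nothing else is named. The calculation finds a barrier of 21.0 kcal/mol above the separated molecules, in electronic energy at ωB97M-V/def2-TZVP//B3LYP-D3(BJ)/def2-SVP in the gas phase. The blind forecast of 19.0 kcal/mol for the barrier in electronic energy above the separated molecules at ωB97M-V/def2-TZVP//B3LYP-D3(BJ)/def2-SVP in the gas phase was 2.0 kcal/mol too low, which counts as a hit.

Is bare electronic energy enough? Zero-point energy brings a barrier of 22.2 kcal/mol above the separated molecules, in electronic energy with zero-point energy at ωB97M-V/def2-TZVP//B3LYP-D3(BJ)/def2-SVP in the gas phase. Enthalpy gives a barrier of 21.6 kcal/mol above the separated molecules, in enthalpy at ωB97M-V/def2-TZVP//B3LYP-D3(BJ)/def2-SVP in the gas phase. The next test is harmonic free energy, which comes to a barrier of 34.4 kcal/mol above the separated molecules, in free energy (harmonic, 1 atm) at ωB97M-V/def2-TZVP//B3LYP-D3(BJ)/def2-SVP in the gas phase.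

Can the softest vibrations be trusted as harmonic? The treatment of low modes after Grimme gives each vibration an entropy between that of a harmonic oscillator and that of a free rotor, closer to the rotor the softer the vibration, while zero-point energy and enthalpy stay harmonic. With that treatment the climb stands at a barrier of 35.3 kcal/mol above the separated molecules, in free energy (low modes after Grimme, 1 atm) at ωB97M-V/def2-TZVP//B3LYP-D3(BJ)/def2-SVP in the gas phase. And the standard state? Changing it yields a barrier of 32.5 kcal/mol above the separated molecules, in free energy (harmonic, 1 M) at ωB97M-V/def2-TZVP//B3LYP-D3(BJ)/def2-SVP in the gas phase and a barrier of 33.4 kcal/mol above the separated molecules, in free energy (low modes after Grimme, 1 M) at ωB97M-V/def2-TZVP//B3LYP-D3(BJ)/def2-SVP in the gas phase.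

All of these count from the separated molecules. Does the count have to start there? Starting from the complex, the calculation has a barrier of 21.6 kcal/mol above the complex of the two partners, in electronic energy at ωB97M-V/def2-TZVP//B3LYP-D3(BJ)/def2-SVP in the gas phase. The same start yields a barrier of 22.0 kcal/mol above the complex of the two partners, in electronic energy with zero-point energy at ωB97M-V/def2-TZVP//B3LYP-D3(BJ)/def2-SVP in the gas phase and a barrier of 20.9 kcal/mol above the complex of the two partners, in enthalpy at ωB97M-V/def2-TZVP//B3LYP-D3(BJ)/def2-SVP in the gas phase. For the free energies it yields a barrier of 25.1 kcal/mol above the complex of the two partners, in free energy (harmonic, 1 atm) at ωB97M-V/def2-TZVP//B3LYP-D3(BJ)/def2-SVP in the gas phase and a barrier of 23.7 kcal/mol above the complex of the two partners, in free energy (low modes after Grimme, 1 atm) at ωB97M-V/def2-TZVP//B3LYP-D3(BJ)/def2-SVP in the gas phase. The standard state then gives a barrier of 25.1 kcal/mol above the complex of the two partners, in free energy (harmonic, 1 M) at ωB97M-V/def2-TZVP//B3LYP-D3(BJ)/def2-SVP in the gas phase and a barrier of 23.7 kcal/mol above the complex of the two partners, in free energy (low modes after Grimme, 1 M) at ωB97M-V/def2-TZVP//B3LYP-D3(BJ)/def2-SVP in the gas phase.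

How far apart do the two zeros lie? Counted from the complex of the two partners the barrier in electronic energy at B3LYP-D3(BJ)/def2-SVP in the gas phase is 2.5 kcal/mol higher than counted from the separated molecules. The depth of the complex is no sharp number here: in a double-zeta basis close partners borrow each other's basis functions, and that lowers both the complex and the transition state by a few kcal/mol against the separated molecules.

Where does the step lead? The path ends with a -46.1 kcal/mol reaction energy between the minima at the two ends of the path, in electronic energy at B3LYP-D3(BJ)/def2-SVP in the gas phase. The same path also has a -49.6 kcal/mol reaction energy between the minima at the two ends of the path, in electronic energy at ωB97M-V/def2-TZVP//B3LYP-D3(BJ)/def2-SVP in the gas phase. The two sides as relaxed molecules give a -50.9 kcal/mol reaction energy between the separate, relaxed molecules of the two sides, in electronic energy at ωB97M-V/def2-TZVP//B3LYP-D3(BJ)/def2-SVP in the gas phase. The blind forecast of -38.0 kcal/mol for the reaction energy in electronic energy between the separate, relaxed molecules of the two sides at ωB97M-V/def2-TZVP//B3LYP-D3(BJ)/def2-SVP in the gas phase was 12.9 kcal/mol too high.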